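The ethyl member: `CC[C:6]1=[CH:8][CH:9]=[CH:4][C@@H:1]1[Si:5](C)(C)C>>CC[C@@:6]1([Si:5](C)(C)C)[CH:8]=[CH:9][CH:4]=[CH:1]1`

The 2-furyl member: `C[Si:5](C)(C)[C@@H:1]1[CH:4]=[CH:9][CH:8]=[C:6]1c1ccco1>>C[Si:5](C)(C)[C@:6]1(c2ccco2)[CH:1]=[CH:4][CH:9]=[CH:8]1`

Read from left to right, both reactions drawn here are of one class: each is a [1,5]-sigmatropic shift of a silyl group around a cyclopentadiene ring.

Only the group on C6 differs: an ethyl chain in the ethyl member, and in the 2-furyl member a furan ring joined through the carbon next to its ring oxygen. Now the shared part. Each reactant has a five-carbon ring, C1, C4, C9, C8 and C6. C1 is the saturated ring carbon, carrying a hydrogen and the trimethylsilyl group through Si5. C6 is bonded to C1 and double-bonded to C8, and the other ring double bond is C9-C4.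

In both reactions, Si5-C6 forms and Si5-C1 breaks, so the silicon moves from C1 to the neighbouring ring carbon. In the same step, C1-C4 rises to a double bond and so does C8-C9, while C6-C8 drops to a single bond and so does C9-C4.

So the varied group sits directly on a reacting atom: C6 gains the bond to Si5 and keeps its ethyl or 2-furyl group. Each product is again a cyclopentadiene, now with C6 as the saturated ring carbon, holding the trimethylsilyl group and the varied group on that one atom.

Both levels use one set of geometries, optimised at B3LYP-D3(BJ)/def2-SVP; all barriers here are electronic energies in the gas phase; either member's barrier starts from the reactant at its lowest located minimum; at 1.0 kcal/mol or less a gap counts as too close to call.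

At B3LYP-D3(BJ)/def2-SVP the barrier is 16.5 kcal/mol for the ethyl member and 17.4 kcal/mol for the 2-furyl member; at 0.9 kcal/mol apart the two are too close to call.

At B3LYP-D3(BJ)/def2-TZVP one finds a barrier of 16.8 kcal/mol for the ethyl member and of 17.9 kcal/mol for the 2-furyl member; the ethyl member's is the lower by 1.1 kcal/mol.

Going from B3LYP-D3(BJ)/def2-SVP to B3LYP-D3(BJ)/def2-TZVP, the barrier of the ethyl member moves by +0.3 kcal/mol, that of the 2-furyl member by +0.5 kcal/mol; taken as the 2-furyl member's barrier less the ethyl member's, the gap is +0.9 kcal/mol at B3LYP-D3(BJ)/def2-SVP and +1.1 kcal/mol at B3LYP-D3(BJ)/def2-TZVP, a move of 0.2 kcal/mol.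

Among 132 counted pairs that 107 reactions of the class form, by size, the median move is 0.4 kcal/mol for a barrier and 0.3 kcal/mol for a gap, and eight gaps of ten move by 0.6 kcal/mol or less; where the gap is called at B3LYP-D3(BJ)/def2-SVP, in 98 pairs, the order holds at B3LYP-D3(BJ)/def2-TZVP in 93, turns in none and is too close to call in 5; the count takes in this pair too.

With a further pair of the class in view, the estimate of the gap at B3LYP-D3(BJ)/def2-TZVP is the gap at B3LYP-D3(BJ)/def2-SVP, to within 0.6 kcal/mol in eight cases of ten; a single barrier moves further, though by less than twice as much: 0.4 kcal/mol in the median against 0.3 kcal/mol; the 0.6 kcal/mol comes from the spread of the gaps' moves and says nothing of the error of either level.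

Here the gap moves by 0.2 kcal/mol, which is within the allowance of 0.6 kcal/mol; the order of the two is too close to call at B3LYP-D3(BJ)/def2-SVP and called at B3LYP-D3(BJ)/def2-TZVP, with the ethyl member the lower.

How often such an estimate holds was counted on some computed cases of the class; for further cases it may hold less often.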